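`CCC[C@:2]1(c2ccccc2)[CH2:7][C:4](=O)[O:1]1`

The bonds that change link the labelled atoms O1, C2, C4 and C7 in this reaction: `CCC[C@:2]1(c2ccccc2)[CH2:7][C:4](=O)[O:1]1>>CCC[C:2](c1ccccc1)=[O:1].O=[C:4]=[CH2:7]`. As drawn, from left to right, this step is a [2+2] cycloreversion of a beta-lactone to a ketene and a carbonyl compound. The reactant, `CCC[C@:2]1(c2ccccc2)[CH2:7][C:4](=O)[O:1]1`, contains a four-membered ring, which reads O1, C2, C7, C4 in order around the ring. C2 is bonded to O1 and C7 in the ring and also carries a propyl chain and a phenyl ring; with these four different neighbours, it is the stereocentre of the molecule. C7 is a methylene group between C2 and C4, with two hydrogens and no other substituent. C4 is the carbonyl carbon of the lactone: it is bonded to C7 and O1 in the ring and bears a doubly bonded oxygen outside it. O1 is the ring oxygen, with single bonds to C2 and C4. Two bonds break: C7-C2, a carbon-carbon bond of the ring, and O1-C4, the bond from the ring oxygen to the carbonyl carbon. These two bonds share no atom and stand opposite each other in the ring. The other two ring bonds, C7-C4 and C2-O1, also stand opposite each other, and each rises to a double bond. No hydrogen changes its carbon, and the propyl chain and the phenyl ring take part in no bond that changes. One molecule becomes two. In the ketone `CCC[C:2](=[O:1])c1ccccc1`, C2 now bears a double bond to O1 beside the phenyl ring and the propyl chain, and it is no longer a stereocentre. In the ketene `[CH2:7]=[C:4]=O`, C4 now has double bonds to C7 and to its oxygen, and C7 is a methylene end. The phenyl ring is the one ring left in the products. In this class one molecule passes through the saddle point; level, geometries and harmonic frequencies: B3LYP-D3(BJ)/def2-SVP; an ideal gas, 298.15 K, 1 atm; barriers count from the reactant at its lowest located minimum. From electronic to Gibbs free energy a barrier adds three changes: zero-point energy, thermal enthalpy, and entropy times minus the temperature. A correction of -2.6 kcal/mol leads from 47.4 kcal/mol in electronic energy to 44.8 kcal/mol in free energy. One molecule keeps its translation and nearly all its rotation: the entropy term alone comes to -0.3 kcal/mol. In the 166 reactions counted for this class the median correction is -3.4 kcal/mol, four in five from -4.2 kcal/mol to -2.7 kcal/mol; here it lies over that range. Taking 3.4 kcal/mol off the electronic barrier of each of these reactions gave the one in free energy to within 0.8 kcal/mol in at least four cases in five: the margin to keep. For this reaction the median correction gives 44.0 kcal/mol, the computed barrier 44.8 kcal/mol: a gap of 0.8 kcal/mol, inside the margin; the margin is the longer of that range's two sides from the median, so a reaction beyond the end nearer the median can still lie inside it. This step's electronic barrier is better taken from ωB97M-V/def2-TZVP, which on the same geometries gives 54.5 kcal/mol.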